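On seeing `N#CC[C:3]1=[C:1](C(F)(F)F)[C@@H:9]2CC[C@H:6]1[C:8]2=[O:7]>>N#CC[C:3]1=[CH:6]CC[CH:9]=[C:1]1C(F)(F)F.[C-:8]#[O+:7]`, thought goes straight to the one-carbon bridge, C8 with its oxygen O7. The forecaster thought of these two atoms leaving as one very stable diatomic. The step drawn here, read from left to right, is a cheletropic loss of carbon monoxide from a cyclic ketone to a diene.

What can be read off the drawing? The ketone is bicyclic. Its bridgeheads C6 and C9 are joined by three bridges: C8, the alkene carbons C3 and C1, and a saturated chain of two methylene carbons. The trifluoromethyl group stands on C1 next to C9, and the cyanomethyl group stands on C3 next to C6. C9-C8 and C6-C8 break. C9-C1 and C3-C6 gain double-bond character, C1-C3 drops to a single bond, and C8-O7 rises to a triple bond. The organic product is a diene with a six-membered ring.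

How should the two breaking bonds stretch? The forecaster reasoned that both would break in one event. The forecaster argued that the trifluoromethyl group on C1 should pull harder than the more remote cyanomethyl group on C3. The two bonds were expected to lengthen somewhat unequally, with C9-C8 a little longer than C6-C8 at the transition state. Both should be stretched well past a normal single bond and should remain unbroken.

How high should the climb be? The forecaster assumed a strong driving force from the diatomic and the conjugated diene. The step was still expected to need a thermal push. The forecaster reasoned that the acceptor groups should ease that push mildly.

Where should the saddle point fall along the path? The forecaster pictured a strongly exergonic scission with both bonds stretched partway. The forecaster concluded that the transition state would be central.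

What lengths does the calculation give? The ketone holds its bridge with C9-C8 measuring 1.55 Å at the reactant end of the path and C6-C8 measuring 1.55 Å. The saddle point has C9-C8 measuring 2.05 Å at the transition state. The forecast of 2.20 Å for C9-C8 came out 0.15 Å too long, which counts as a hit. On the other side, the optimised structure has C6-C8 measuring 2.13 Å. The forecast of 2.10 Å for C6-C8 came out 0.03 Å too short, which counts as a hit. C6-C8 at the transition state, 2.13 Å, is longer than C9-C8, 2.05 Å. The forecast that C9-C8 would be the longer bond does not hold.

Which bond carries the motion across the saddle point? The structure has a single imaginary frequency of 480i cm-1. Of the stretching of the two breaking bonds in the imaginary mode, C9-C8 makes up 59%.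

How far has the bonding changed at that point? By bond order is meant the Wiberg bond order in the IAO basis, by charge the IAO charge, at B3LYP-D3(BJ)/def2-SVP. Around the bridge, the saddle point shows a C9-C8 bond order of 0.42 at the transition state and a C6-C8 bond order of 0.38. The departing unit has a C8-O7 bond order of 2.25. The ring shows a C9-C1 bond order of 1.34, a C3-C6 bond order of 1.39 and a C1-C3 bond order of 1.34. The charges place C8 with a charge of 0.40 e at the reactant end of the path and C8 with a charge of 0.21 e at the transition state. Beside them stand C9 with a charge of -0.16 e at the reactant end of the path and C9 with a charge of -0.10 e at the transition state.

What does this make of the look of the saddle point? C9-C8 has made 54% of its change in bond order, and C6-C8 has made 58% of its change in bond order. The two breaking bonds have made 56% of their change in bond order on average, and the structure has a synchronicity of 0.96 at the transition state. The blind forecast that the transition state would be central holds: the saddle point is central.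

What is the height of the climb? The level is ωB97X-D/def2-SVP//B3LYP-D3(BJ)/def2-SVP in the gas phase and the energies are given in free energy (harmonic, 1 atm), unless something else is named; a barrier is counted from the minimum at the reactant end of the path. The surrounding medium comes up next. Going from the gas phase to the SMD (solvation model based on density) continuum model of toluene at B3LYP-D3(BJ)/def2-SVP, in electronic energy, raises the barrier, counted from the reactant at its lowest located minimum, by 2.1 kcal/mol. Going from the gas phase to the SMD (solvation model based on density) continuum model of acetonitrile at B3LYP-D3(BJ)/def2-SVP, in electronic energy, raises the barrier, counted from the reactant at its lowest located minimum, by 3.2 kcal/mol. Now the climb itself. With the saddle point and the minima on both sides kept as optimised at B3LYP-D3(BJ)/def2-SVP, the barrier in free energy (harmonic, 1 atm) above the minimum at the reactant end of the path in the gas phase comes to 30.5 kcal/mol at B3LYP-D3(BJ)/def2-SVP, 30.0 kcal/mol at B3LYP/6-31G(d), 27.9 kcal/mol at B3LYP-D3(BJ)/def2-TZVP, 36.0 kcal/mol at ωB97X-D/6-311+G(d,p) and 38.2 kcal/mol at ωB97X-D/def2-SVP. The blind forecast of 27.0 kcal/mol for the barrier in free energy (harmonic, 1 atm) above the minimum at the reactant end of the path at ωB97X-D/def2-SVP//B3LYP-D3(BJ)/def2-SVP in the gas phase came out 11.2 kcal/mol too low.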